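The bonds to make and break can be read from `C[CH:7](C)[CH2:6][CH2:2][CH:3]=O>>C[CH:7](C)[CH:3]=O.[CH2:2]=[CH2:6]`: C7-C3 forms, C7-C6 breaks and C2-C3 breaks. The steps of its class are taken from two public data sets and computed anew: those in which the same pattern of bonds between the same elements forms, breaks and changes in order. The starting material is an open-chain aldehyde of six carbons, with no ring and no formal charge on any atom. Start at the carbonyl end of the chain. C3 is the aldehyde carbon: it carries the oxygen through a double bond, one hydrogen, and C2. C2 and C6 are two methylene carbons in a row, each with two hydrogens. C7 stands at the other end of this stretch as the branch point: it is bonded to C6 and carries two methyl groups and one hydrogen. The four reacting carbons are therefore a plain chain, C3, C2, C6, C7, and both bonds to break are carbon-carbon single bonds at its two ends, with C6-C2 between them. As drawn, C6-C2 rises to a double bond. The carbon-oxygen double bond stays a double bond on both sides of the arrow, and each hydrogen stays on the carbon that holds it in the drawing. The two methyl groups stay on C7 as well. At the saddle point the reacting atoms C7, C6, C2 and C3 form a ring of four atoms. One molecule gives two: the new bond C7-C3 makes `C[CH:7](C)[CH:3]=O`, a branched aldehyde of four carbons in which C3 now bears C7, and C2 and C6 are released as ethene, `C=C`, with a methylene at each end of its double bond. Gas phase, electronic energies, barriers from the minimum at the reactant end of the path; the geometries come from B3LYP-D3(BJ)/def2-SVP. The barrier of this step: 94.7 kcal/mol at M06-2X/def2-TZVP; 96.5 kcal/mol at ωB97M-V/def2-TZVP; the move, +1.8 kcal/mol. In its class, 413 steps computed alike, the same change comes to +0.6 kcal/mol in the median and to between -0.9 kcal/mol and +1.7 kcal/mol in eight of ten: this step lies over the upper end of that span. For a next step of this class computed alike: add the class's median to the barrier at M06-2X/def2-TZVP and allow for 1.5 kcal/mol: in eight of ten or more of these steps the sum lay that near the barrier at ωB97M-V/def2-TZVP. For this step too the sum came within the allowance: 95.3 kcal/mol, 1.2 kcal/mol from its barrier at ωB97M-V/def2-TZVP; the allowance is the longer of the span's two sides, so a step beyond the span's nearer end can still lie within the allowance; with nothing added the two barriers lie 1.8 kcal/mol apart; this step is itself among the 413 steps counted.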